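Bonds to make and break in `C/[C:3](=[N:2]\O)[CH:6](O)[CH:9](N)[CH3:1]>>C/[C:3]([NH:2]O)=[CH:6]/O.N[CH:9]=[CH2:1]`: N2-H1 has to be made, C1-H1 and C6-C9 have to be broken. The steps of its class are taken from two public data sets and computed anew: those in which the same pattern of bonds between the same elements forms, breaks and changes in order.

Notes on the reactant, `C/[C:3](=[N:2]\O)[CH:6](O)[CH:9]([CH3:1])N`: it is a single open chain of carbons with an oxime at one end. C3 carries a methyl group and C6, and it has a double bond to N2. N2 carries a hydroxyl group. C6 carries a second hydroxyl group and one hydrogen, and it is joined to C9. C9 carries an amino group and one hydrogen, and it is joined to C1. C1 is the end of the chain, a methyl group, and H1 is one of its three hydrogens. The reactant is neutral, and so are both products. Six atoms take part: four carbons, one nitrogen, one hydrogen. The oxygen of each hydroxyl group and the nitrogen of the amino group stay on the atoms that carry them, and the methyl group on C3 stays there too.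

The count: one bond forms, two bonds break, three others change in order. H1 leaves C1 and goes to N2. The chain splits at C6-C9, and one molecule becomes two. At the saddle point the reacting atoms N2, C3, C6, C9, C1 and H1 form a ring of six atoms. C3-N2 drops to a single bond and C6-C3 rises to a double bond, which gives `C/[C:3](=[CH:6]/O)[NH:2]O`: N2 now bears the former H1 and its hydroxyl group. C9-C1 rises to a double bond, which gives `[CH2:1]=[CH:9]N`: C9 keeps its amino group and C1 is a methylene end.

Barriers from the minimum at the reactant end of the path, in electronic energy, in the gas phase, on geometries optimised at B3LYP-D3(BJ)/def2-SVP. This step's barrier is 57.0 kcal/mol at M06-2X/def2-TZVP and 58.8 kcal/mol at ωB97M-V/def2-TZVP: it moves by +1.8 kcal/mol. In its class, 41 steps computed alike, the same change comes to +1.7 kcal/mol in the median and to between +0.6 kcal/mol and +2.3 kcal/mol in eight of ten: this step lies inside that span. What to allow for on a next step of this class computed alike: 1.1 kcal/mol around the barrier at M06-2X/def2-TZVP with the class's median added, as in eight of ten or more of these steps. For this step too the sum came within the allowance: 58.7 kcal/mol, 0.1 kcal/mol from its barrier at ωB97M-V/def2-TZVP; with nothing added the two barriers lie 1.8 kcal/mol apart; this step is one of the 41 steps counted.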